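The reactant `C=[C:3]=[C:6](C)/[C:4](N)=[N:1]\C` is an open chain in which two double bonds meet at C3: one runs from C3 to a terminal methylene group, the other from C3 to C6. C6 carries a methyl group and is singly bonded to C4. C4 carries an amino group and is doubly bonded to N1, which carries a methyl group. The product is `C=[C:3]1[N:1](C)[C:4](N)=[C:6]1C`. A carbon-nitrogen bond forms, a carbon-carbon single bond becomes a double bond, a carbon-carbon double bond becomes a single bond and a carbon-nitrogen double bond becomes a single bond: this pattern the step shares with the other members of its class, steps that start from one molecule, all from a public data set, all recomputed at one level. The class takes in which changing bonds share an atom and leaves out all else in a structure; in size the members go up to 9 non-hydrogen atoms. The reacting atoms N1, C4, C6 and C3 are neighbours in that order along the chain, and its two ends, N1 and C3, share no bond in the reactant. N1-C3 forms as a new bond between the imine nitrogen and the central carbon of the allene unit. C6-C3 drops to a single bond. C4-C6 rises to a double bond. C4-N1 drops to a single bond. The product holds a four-membered ring of N1, C3, C6 and C4 with one double bond inside it, C4-C6; N1 now bears its methyl group and two ring carbons, C3 a methylene group on a double bond outside the ring, C4 the amino group and C6 the methyl group. The two barriers are taken from the minimum at the reactant end of the path; one level serves throughout, B3LYP-D3(BJ)/def2-SVP in the gas phase, for geometries and harmonic frequencies too; in this class one molecule passes through the saddle point. No vibration is ever at rest; what all of them keep at absolute zero is the zero-point energy, and its change enters the barrier. With zero-point energy the barrier of this step reads 41.2 kcal/mol, in electronic energy 42.5 kcal/mol: they differ by the correction, -1.3 kcal/mol. Four in five of 212 counted steps of the class show a correction from -2.0 kcal/mol to -0.8 kcal/mol, median -1.3 kcal/mol; this step's correction lies inside that range. With only the electronic barrier of a further step in hand: take off 1.3 kcal/mol, keep 0.7 kcal/mol as margin; at least four of five counted steps lay inside. 42.5 kcal/mol less 1.3 kcal/mol leaves 41.2 kcal/mol; computed: 41.2 kcal/mol; the gap, 0.0 kcal/mol, lies inside the margin.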